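`CCC[CH2:6][OH:8].C[C@H](C(F)F)[CH:3]=[O:9]>>CCC[CH:6]=[O:8].C[C@H](C(F)F)[CH2:3][OH:9]`

`CCC[CH2:6][OH:8].C[C@H](F)[CH:3]=[O:9]>>CCC[CH:6]=[O:8].C[C@H](F)[CH2:3][OH:9]`

One class holds both reactions shown: taken from left to right as drawn, either one is an uncatalysed transfer of two hydrogens from an alcohol to a carbonyl group.

The one change between the two: the difluoromethyl member carries a difluoromethyl group where the fluoro member carries a single fluorine atom. In both members the left-hand side holds a straight-chain alcohol of four carbons, with O8 on C6, and an aldehyde whose carbonyl group is C3 and O9. The right-hand side holds butanal, with C6 and O8 now its carbonyl group, and a primary alcohol, with O9 on C3. Two bonds are new on the right-hand side: H6-C3 and H8-O9. Two are gone: H6-C6 and O8-H8. C6-O8 rises to a double bond, and C3-O9 drops to a single bond. The changed group belongs to the aldehyde on the left-hand side and to the primary alcohol on the right-hand side. On both sides it stands on the carbon next to C3, and that carbon has no bond that changes. So the group is next to a reacting atom, and on none. In the difluoromethyl member, the group joins that carbon through its own carbon, which bears the two fluorines. In the fluoro member, the fluorine is bonded to that carbon directly. C6 and O8 lie in the other molecule on both sides.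

A difference of 1.0 kcal/mol or less is too close to call; above that, the lower reaction energy is the more negative or less positive one; what is compared throughout is the electronic reaction energy at B3LYP-D3(BJ)/def2-SVP; right-hand side less left-hand side, taken between the separate, relaxed molecules of the two sides: that is either member's reaction energy; the four numbers rest on the structures optimised in the gas phase.

In the gas phase the reaction energy of the difluoromethyl member is -4.2 kcal/mol and that of the fluoro member -5.5 kcal/mol; the difference comes to 1.3 kcal/mol, and the lower value belongs to the fluoro member.

The reaction energies in a conductor-like polarizable continuum model of toluene are -4.0 kcal/mol (the difluoromethyl member) and -5.6 kcal/mol (the fluoro member); the two differ by 1.6 kcal/mol, with the fluoro member the lower.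

Run the fluoro member's reaction forwards and the difluoromethyl member's backwards, on paper: the energy of that exchange is the fluoro member's reaction energy less the difluoromethyl member's.

As the medium changes, the difluoromethyl member's reaction energy shifts by +0.2 kcal/mol, the fluoro member's by -0.1 kcal/mol; with its sign, the difference is -1.3 kcal/mol before and -1.6 kcal/mol after the change, 0.3 kcal/mol apart.

In this class, where 242 pairs of 215 reactions are counted, one reaction energy shifts by 0.5 kcal/mol and a pair's difference by 0.3 kcal/mol (median sizes); in eight pairs out of ten the difference changes by 0.6 kcal/mol at most; of 153 pairs with a lower member in the gas phase, that member is still the lower in the conductor-like model of toluene in 146, the other one in none, and the call is too close in 7; this pair was itself counted.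

In the case of one more pair from this class, the difference in the gas phase is kept as the estimate in the conductor-like model of toluene, with 0.6 kcal/mol either way covering eight cases out of ten; of the 153 ranked pairs the ranking survives in 146; the 0.3 kcal/mol of a difference compares with 0.5 kcal/mol for a reaction energy on its own: larger, though not double; the counts compare one setting with the other and give no verdict on the continuum model.

For this pair the rule is off by 0.3 kcal/mol, a miss within the 0.6 kcal/mol that covers eight pairs in ten; and the fluoro member keeps the lower reaction energy from the gas phase to the conductor-like model of toluene.

How often such an estimate holds was counted on some computed cases of the class; for further cases it may hold less often.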